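Read as drawn, the step is `[n:7]1cc(S(=O)(n2cc(CNC)c(c2-c2cccnc2F)F)=O)cc(C)c1.c1(ccc(F)cc1)[CH2:8][Br:3]>>Fc1c(CNC)cn(c1-c1cccnc1F)S(=O)(c1c[n+:7](cc(C)c1)[CH2:8]c1ccc(F)cc1)=O.[Br-:3]`. N7 is the ring nitrogen of the pyridine ring of the substrate. Both ring carbons bonded to N7 bear hydrogen, and the methyl group and the sulfonyl group stand on the ring carbons next to those two. In the fluorobenzyl bromide, C8 is a methylene carbon that carries Br3 and a benzene ring, and the ring fluorine stands para to C8. N7-C8 forms and C8-Br3 breaks in the same step. In the products N7 bears a formal positive charge and is bonded to C8, and Br3 stands alone as bromide with a formal negative charge. The drawing shows a substitution of halide by a pyridine-type nitrogen.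

How high is the barrier of this step, and how many numbers does one saddle point carry? For the values below, gas-phase electronic energy is meant, measured from the separated molecules, unless noted. The origin of the coordinates and energies is OrbMol v2 (a neural network potential). The calculation gives the step a 26.1 kcal/mol barrier in electronic energy above the separated molecules. A single initial conformer lies behind the barrier.

What happens when the bare electronic energy gives way to another kind of energy? In the treatment of low modes after Grimme, each vibration's entropy lies between that of a harmonic oscillator and that of a free rotor, a softer vibration lying closer to the rotor, while zero-point energy and enthalpy stay harmonic. With that treatment the step has a 41.8 kcal/mol barrier in free energy (298 K, 1 atm, low modes after Grimme) above the separated molecules. Put as a shift, the barrier counted from the separated molecules goes up by 15.7 kcal/mol as free energy takes the place of electronic energy.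

From where is the barrier counted? Two partners offer two zeros. From the complex of both partners the electronic barrier is 5.8 kcal/mol higher than from the isolated molecules. The second zero gives the step a 31.9 kcal/mol barrier in electronic energy above the partners' complex. With the same zero, the other kind of energy gives a 33.3 kcal/mol barrier in free energy above the complex of the two partners. The potential imitates ωB97M-V/def2-TZVPD.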